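What sits on the atoms that react? Start from the drawing: `C[C@@H:1]1[N:6]=[N:9][CH2:3][CH:7]=[C:4]1C1CC1>>C/[CH:1]=[C:4](\C1CC1)[CH:7]=[CH2:3].[N:6]#[N:9]`. The step drawn here, read from left to right, is a retro-Diels-Alder loss of dinitrogen from a 3,6-dihydropyridazine to a diene.

The reactant is a six-membered ring with two adjacent nitrogens, N6 and N9, joined by a double bond. Which carbons carry them? C1 carries N6, and C3 carries N9. C1 is a stereocentre with one hydrogen and a methyl group, while C3 is a methylene carbon. Next to C1 stands C4, which bears a cyclopropyl group and is drawn double-bonded to C7; C7 has one hydrogen and links to C3. Which bonds break, then? C1-N6 breaks and C3-N9 breaks. And among the carbons? C1-C4 rises to a double bond, C7-C3 rises to a double bond, and C4-C7 drops to a single bond. You end with two molecules: the open diene, with C3 as its methylene end, and dinitrogen, with N9-N6 drawn as a triple bond.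

Every barrier is taken from the reactant at its lowest located minimum; every barrier here is an electronic energy at B3LYP-D3(BJ)/def2-SVP; every structure stays as optimised in the gas phase; a solvent model changes the energy alone. This step's barrier is 9.8 kcal/mol in the gas phase and 11.8 kcal/mol in a conductor-like polarizable continuum model of acetonitrile; that makes a shift of +2.0 kcal/mol. Taking the 345 counted steps of the class together, the shifts centre on a median of +1.9 kcal/mol, with eight of ten inside +0.8 kcal/mol to +2.3 kcal/mol; this step belongs to those counted and lies within that span. When a further step of the class is taken up, the barrier in the gas phase plus 1.9 kcal/mol serves as the estimate of the one in the conductor-like model of acetonitrile; the margin that goes with the estimate is 1.1 kcal/mol, the span's greatest distance from the median; the margin speaks of the shift alone and leaves open whether the continuum model is right; more than half of the median shift is margin here (1.1 kcal/mol of 1.9 kcal/mol): the direction carries to a further step, the size much less so. Worked through for this step, 9.8 kcal/mol plus 1.9 kcal/mol equals 11.7 kcal/mol; the barrier computed in the conductor-like model of acetonitrile is 11.8 kcal/mol; the two lie 0.1 kcal/mol apart, inside the margin; without the 1.9 kcal/mol of the rule the gap is 2.0 kcal/mol.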